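`COC(=O)[N-:7]/[N+:6](C)=[N:9]/C.c1cc([C:3]#[CH:5])co1>>COC(=O)[N:7]1[N:6](C)[N:9](C)[CH:5]=[C:3]1c1ccoc1`

`COC(=O)[N-:7]/[N+:6](C)=[N:9]/C.COC[C:3]#[CH:5]>>COC[C:3]1=[CH:5][N:9](C)[N:6](C)[N:7]1C(=O)OC`

Taken from left to right as drawn, the one reaction is a 1,3-dipolar cycloaddition of an azimine to an alkyne and so is the other.

One group is changed between the two structures: on C3 the 3-furyl member carries a 3-furyl group, the methoxymethyl member a methoxymethyl group. In each member the left-hand side holds two separate molecules. One is the azimine, an open chain of three nitrogens, N7, N6 and N9: N7 bears a methoxycarbonyl group and a formal negative charge, N6 a methyl group and a formal positive charge, and N9 a methyl group. The other is a terminal alkyne, with hydrogen on C5 and the changed group on C3. The right-hand side holds one neutral molecule with a ring of five atoms: N7, N6, N9, C5 and C3. Two bonds form, the same in both members: N9-C5 and N7-C3. No link between two atoms is gone. N9-N6, double on the left-hand side, drops to a single bond, and C5-C3, triple on the left-hand side, is double on the right-hand side. The changed group thus sits on an atom whose bonds change, on each side: on the left-hand side on the alkyne carbon C3, next to C5; on the right-hand side on the ring carbon C3, next to N7 and C5. In the 3-furyl member a carbon of the furyl ring is attached to C3; in the methoxymethyl member a methylene carbon is attached to C3, and the oxygen stands one atom further off.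

Two reaction energies within 1.0 kcal/mol of each other are too close to call; otherwise the more negative one is named as the lower; for both members the reaction energy is taken between the separate, relaxed molecules of the two sides, right-hand side less left-hand side; at neither level is a structure relaxed again: reactants and products stand as optimised at B3LYP-D3(BJ)/def2-SVP; gas phase and electronic energy are common to the four reaction energies.

At B3LYP/def2-SVP the 3-furyl member shows a reaction energy of -54.6 kcal/mol, the methoxymethyl member one of -59.1 kcal/mol, so that the methoxymethyl member lies 4.5 kcal/mol lower.

At B3LYP-D3(BJ)/def2-SVP the reaction energy of the 3-furyl member is -63.3 kcal/mol and that of the methoxymethyl member -66.3 kcal/mol; the methoxymethyl member's reaction energy is the lower of the two, by 3.0 kcal/mol.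

The methoxymethyl member's reaction energy less the 3-furyl member's equals the energy of an exchange on paper, in which the methoxymethyl member's reaction runs forwards and the 3-furyl member's backwards.

The step from B3LYP/def2-SVP to B3LYP-D3(BJ)/def2-SVP changes the reaction energy of the 3-furyl member by -8.7 kcal/mol and that of the methoxymethyl member by -7.2 kcal/mol; the difference was -4.5 kcal/mol and becomes -3.0 kcal/mol: a change of 1.5 kcal/mol.

In this class, where 570 pairs of 377 reactions are counted, one reaction energy shifts by 8.0 kcal/mol and a pair's difference by 0.4 kcal/mol (median sizes); in eight pairs out of ten the difference changes by 0.9 kcal/mol at most; a lower member can be named at B3LYP/def2-SVP in 460 pairs: at B3LYP-D3(BJ)/def2-SVP the same member is lower in 424, the other in none, and the call is too close in 36; that count includes this pair.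

Given a further pair from this class, no correction is applied: the difference at B3LYP/def2-SVP is taken over at B3LYP-D3(BJ)/def2-SVP, and eight times out of ten that misses by 0.9 kcal/mol or less; of the 460 ranked pairs the ranking survives in 424; one reaction energy alone shifts by 8.0 kcal/mol in the median, at least double the 0.4 kcal/mol of a difference; whether either level is right in itself, these counts do not say.

Held against that rule, this pair's difference changes by 1.5 kcal/mol, outside the rule's 0.9 kcal/mol; the ranking is the same both times: the methoxymethyl member lies lower at B3LYP/def2-SVP and at B3LYP-D3(BJ)/def2-SVP.

How often such an estimate holds was counted on some computed cases of the class; for further cases it may hold less often.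

With the geometries unchanged, a better level, ωB97M-V/def2-TZVP, gives reaction energies of -61.6 kcal/mol for the 3-furyl member and -64.2 kcal/mol for the methoxymethyl member.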